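Student: In this step, which bonds are new, which are gone, and what can I carry from it to a further step?

Tutor: Let us read the groups at the reacting atoms off the drawing: `C/[N:6]=[C:8](\C)[O:9][c:2]1cccc(C2CC2)c1>>C[N:6]([C:8](C)=[O:9])[c:2]1cccc(C2CC2)c1`. The step drawn here, read from left to right, is a Chapman rearrangement. Start on the left, with an aryl imidate. N6 carries a methyl group and is doubly bonded to C8, and C8 carries a methyl group of its own. O9 links C8 to C2, a carbon of the benzene ring. The two ring carbons flanking C2 each carry a hydrogen, and a cyclopropyl group stands meta to C2. Follow the chain of atoms C2, O9, C8, N6 along the reactant: C2 and N6 are its two ends, and they are the atoms that the new bond links. On the right stands a tertiary amide with the same atoms, bonded differently: the two sides are isomers. C2-N6 forms, and C2-O9 breaks. C8-N6 drops to a single bond, and O9-C8 rises to a double bond. In the product, C8 is a carbonyl carbon, and N6 is bonded to three carbons, one of which is the ring carbon C2. The level is B3LYP-D3(BJ)/def2-SVP in the gas phase, for geometries and harmonic frequencies too; each reaction energy is the difference between the reactant and the product, each at its lowest located minimum: what the product side has, less what the reactant side has; throughout this class one molecule becomes another. In electronic energy the reaction energy is -21.3 kcal/mol, with zero-point energy -20.9 kcal/mol: this step's correction comes to +0.4 kcal/mol. Zero-point energy is what vibrations hold even at absolute zero; the number of molecules stays the same, so no free motion is traded for vibration: the correction comes from vibrations that have grown stiffer or softer. Over 14,077 computed steps of every class in which one molecule becomes another (up to 26 non-hydrogen atoms), the median of the corrections is 0.0 kcal/mol and four in five fall between -0.9 kcal/mol and +1.8 kcal/mol; so a step of no known class is estimated by its electronic reaction energy unchanged, with 1.8 kcal/mol as the margin. In this one class 151 steps are counted: median correction +0.6 kcal/mol, four fifths of them between +0.3 kcal/mol and +0.8 kcal/mol; this step lies inside that range. With the class known, add 0.6 kcal/mol to a further step's electronic reaction energy to get the one with zero-point energy, with a margin of 0.3 kcal/mol (how far that range reaches from its median); a margin here is on the correction alone, not on the reaction energy's own accuracy. This step by the coarser rule: -21.3 kcal/mol unchanged, against -20.9 kcal/mol from the calculation, a gap of 0.4 kcal/mol, inside that rule's margin of 1.8 kcal/mol. The class's rule, worked likewise: -21.3 kcal/mol plus 0.6 kcal/mol gives -20.7 kcal/mol, 0.2 kcal/mol from the computed -20.9 kcal/mol, inside the class's margin of 0.3 kcal/mol; the nearer estimate is the class's.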